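`O=c1c([CH:8]=[O:6])cc2ccccc2n1CC#Cc1ccccc1Cl.CC1=C(C)N(C)[C:9]N1C.CO`

At the saddle point of this step, how far apart do C8 and C9 stand, and how much of a bond joins them? The reaction as drawn is `O=c1c([CH:8]=[O:6])cc2ccccc2n1CC#Cc1ccccc1Cl.CC1=C(C)N(C)[C:9]N1C.CO>>Cc1c(C)[n+](C)[c:9]([C@@H:8](c2cc3ccccc3n(CC#Cc3ccccc3Cl)c2=O)[O-:6])n1C.CO`. What happens here is an addition of an N-heterocyclic carbene to an aldehyde, with methanol beside the oxygen.

In the substrate, C8 is the aldehyde carbon: it carries O6, one hydrogen and a ring carbon, and that ring carbon is bonded to the ring carbonyl carbon. The ring nitrogen carries a chain that runs through a carbon-carbon triple bond to a chlorine-bearing benzene ring. In the tetramethylimidazolylidene, C9 stands between two nitrogens, each with a methyl group. Methanol appears on both sides of the arrow, unchanged as drawn, and none of its atoms carries a label.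

One bond forms, C8-C9, and none breaks. O6-C8 drops to a single bond. In the product O6 carries a negative formal charge and a ring nitrogen a positive one.

What has to be known about the saddle point is the separation of the two carbons. The optimised structure has C8-C9 at 2.22 Å at the saddle, beside a C8-C9 distance of 1.53 Å at the end of the path. The bond orders are Wiberg values, computed with GFN2-xTB. What does the new link amount to at the transition state, and what has become of the carbon-oxygen double bond? The computation shows a C8-C9 bond order of 0.29 in the transition state and an O6-C8 bond order of 1.63.

What does reaching this structure cost? OrbMol v2 (a neural network potential) gave both energies and geometries. The potential approximates ωB97M-V with def2-TZVPD. Electronic energies were corrected by a small network trained on like steps at the potential's target DFT level. Energies are gas-phase electronic energy, measured from the minimum at the start of the path; at the reactant end the molecules lie together as one complex. For this step the computation finds a barrier of 1.3 kcal/mol. And where does the step finish? The computed step closes with a -15.4 kcal/mol reaction energy, between the minima at either end, with the products still together as one complex. The start is one located arrangement of the partners, in one conformer, which need not be the lowest. Not drawn is a hydrogen bond at all three points, from a hydroxyl hydrogen of the methanol to O6.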